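`[CH2:6]=[CH:4][O-:2].CO/[CH:9]=[CH:7]/[CH:10]=[O:1]`

The bond that has to be made is C6-C9, and the drawing breaks no bond outright: `[CH2:6]=[CH:4][O-:2].CO/[CH:9]=[CH:7]/[CH:10]=[O:1]>>CO[C@@H:9]([CH2:6][CH:4]=[O:2])/[CH:7]=[CH:10]/[O-:1]`. The step drawn here, read from left to right, is a Michael addition of an enolate or phenolate through carbon.

Reading the labels, the anion `[CH2:6]=[CH:4][O-:2]` has three heavy atoms in a row, C6, C4 and O2, with C6 as its methylene end and the formal negative charge on O2. Its partner `CO/[CH:9]=[CH:7]/[CH:10]=[O:1]` is a chain of C9, C7, C10 and O1, with the methoxy group on C9 and the carbonyl group at the C10 end. Joining C6 to C9 moves the drawn double bonds on both sides of the new bond. In the anion, C6-C4 drops to a single bond and C4-O2 rises to a double bond. In the chain, C9-C7 drops to a single bond, C7-C10 rises to a double bond and C10-O1 drops to a single bond. The formal negative charge therefore stands on O1 in the drawn product `CO[C@H:9](/[CH:7]=[CH:10]/[O-:1])[CH2:6][CH:4]=[O:2]`, and C9 now carries four different groups: hydrogen, the methoxy group, C6 and C7. In that product the chain from C6 runs through C4 to O2 on one side of C9, and through C7 and C10 to O1 on the other.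

The drawing settles which bonds change; it leaves open where on the path the change happens and what it costs in energy. On the conventions, the level is B3LYP-D3(BJ)/ma-def2-SVP (with p functions on hydrogen) in a conductor-like polarizable continuum model of dimethyl sulfoxide and the energies are given in electronic energy, unless something else is named; a barrier is counted from the complex of the two partners; the geometries were optimised in that medium too. For the atoms and bonds, charges are IAO charges and bond orders are Wiberg bond orders in the IAO basis.

Take C6 and C9, the atoms of the new bond: 2% into the stretch of the path in which the bonds change, the electronic energy at B3LYP-D3(BJ)/ma-def2-SVP (with p functions on hydrogen) in a conductor-like polarizable continuum model of dimethyl sulfoxide stands at 3.9 kcal/mol above the complex of the two partners; C6-C9 is 2.79 Å long (bond order 0.06).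

Where does the transition state lie? The transition state comes at 38% of the stretch of the path in which the bonds change. How high does the path climb to that saddle point? The calculation gives a barrier in electronic energy above the complex of the two partners at B3LYP-D3(BJ)/ma-def2-SVP (with p functions on hydrogen) in a conductor-like polarizable continuum model of dimethyl sulfoxide that comes to 8.3 kcal/mol. Beside it stands a barrier in electronic energy above the complex of the two partners at ωB97M-V/def2-TZVP//B3LYP-D3(BJ)/ma-def2-SVP (with p functions on hydrogen) in a conductor-like polarizable continuum model of dimethyl sulfoxide that comes to 13.7 kcal/mol. How far has the bond change come there? Judged by how far the bond change has come at the transition state, 37% (under 40% early, over 60% late), the transition state is early; the per cent of the stretch says where it lies on the way, which is another measure. At what place in the stretch is the change in C6-C9 midway? C6-C9 is half changed at 45% of the stretch of the path in which the bonds change. The path runs in one stage.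

The two ends of that bond are C6, from the anion, and C9, the carbon bearing the methoxy group. Look again at C6-C9: 99% into the stretch of the path in which the bonds change, the electronic energy at B3LYP-D3(BJ)/ma-def2-SVP (with p functions on hydrogen) in a conductor-like polarizable continuum model of dimethyl sulfoxide stands at 6.0 kcal/mol below the complex of the two partners; C6-C9 is 1.57 Å long (bond order 0.93). For the step, the calculation finds a -7.7 kcal/mol reaction energy in electronic energy between the minima at the two ends of the path at B3LYP-D3(BJ)/ma-def2-SVP (with p functions on hydrogen) in a conductor-like polarizable continuum model of dimethyl sulfoxide.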